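`C[Si](C)(C)C[C@@H:6]([CH:3]=[CH2:7])[O:4][C:8]#[N:5]`

Six atoms make the ring at the saddle point: O4, C8, N5, C7, C3 and C6, and every bond that changes in this step lies along it. The step as drawn: `C[Si](C)(C)C[C@@H:6]([CH:3]=[CH2:7])[O:4][C:8]#[N:5]>>C[Si](C)(C)C/[CH:6]=[CH:3]/[CH2:7][N:5]=[C:8]=[O:4]`. As drawn, from left to right, this step is a [3,3]-sigmatropic rearrangement of an allylic cyanate or thiocyanate to an isocyanate or isothiocyanate.

Reading the left side: C6 is a stereocentre. It carries one hydrogen, O4, the vinyl carbon C3, and a methylene that links it to a silicon with three methyl groups. The vinyl group is C3 doubly bonded to C7, and C7 is a terminal methylene. O4 is the oxygen of the cyanate group: it holds C6 on one side and C8 on the other, and C8 is triply bonded to the terminal nitrogen N5. C8 bears nothing else. The silicon, its methyl groups and its methylene all stand outside the reacting atoms, as a substituent on C6.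

Now the changes, going round. N5-C7 forms, joining the nitrogen end of the cyanate group to the methylene end of the vinyl group. O4-C6 breaks. Four further bonds change order. C8-O4 rises to a double bond. N5-C8 drops to a double bond. C6-C3 rises to a double bond. C3-C7 drops to a single bond. The three atoms O4, C8 and N5 stay connected as a unit, and so do the three carbons C6, C3 and C7; what differs is which ends of the two units are tied to each other.

New in the product: C7, still a methylene, bears the isocyanate nitrogen, and the new alkene is drawn trans, with C6 bearing one hydrogen and the silylmethyl group. C6 is no stereocentre there.

Both barriers count from the reactant at its lowest located minimum, at B3LYP-D3(BJ)/def2-SVP in the gas phase, with geometries and harmonic frequencies of that level; in this class one molecule passes through the saddle point. Zero-point energy is what a molecule's vibrations keep at absolute zero; a barrier takes in its change from starting point to saddle point. In electronic energy 10.6 kcal/mol, with zero-point energy 9.7 kcal/mol: this reaction's correction comes to -0.9 kcal/mol. 168 reactions of the class are counted: their median correction is -0.9 kcal/mol, and four of five run from -1.4 kcal/mol to -0.6 kcal/mol. For a further reaction of the class: its electronic barrier less 0.9 kcal/mol, margin 0.5 kcal/mol: enough in at least four of five counted reactions. 10.6 kcal/mol less 0.9 kcal/mol leaves 9.7 kcal/mol; computed: 9.7 kcal/mol; the gap, 0.0 kcal/mol, lies inside the margin.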